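Look at the step on the board with me: `FC(F)[CH2:3][OH:9].N#CC[N:4]=[CH2:5]>>FC(F)[CH:3]=[O:9].N#CC[NH:4][CH3:5]`. What came to the forecaster's mind at this sight? The forecaster pictured both hydrogens moving in one step. H3 would go as a hydride from C3 to C5, and H9 would go as a proton from O9 to N4. The step drawn here, read from left to right, is an uncatalysed transfer of two hydrogens from an alcohol to an imine. Partner A is `[OH:9][CH2:3]C(F)F`, which bears H3, C3, H9 and O9, and partner B is `[CH2:5]=[N:4]CC#N`, which bears N4 and C5.

You can read the rest off the drawing yourself. Two bonds break, H3-C3 and O9-H9, and two form, H3-C5 and H9-N4. C3-O9 rises to a double bond, and C5-N4 drops to a single bond. Partner A has a difluoromethyl group on C3, and partner B has a cyanomethyl group on N4.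

What would those two groups do? The forecaster reasoned that the difluoromethyl group would make H3 a poorer hydride donor and that the drive from partner A would be weak. It reasoned that the cyanomethyl group would make C5 more electrophilic and that this would help the hydride step. The forecaster expected the two effects to pull in opposite directions and the step to end close to thermoneutral. How high would the climb be? The forecaster assumed one figure for the barrier above the complex of the two partners. And the bonds at the saddle point? The forecaster expected the hydride transfer to stretch H3-C3 clearly. It reasoned that O9-H9 would stretch less, since the proton transfer should run slightly ahead of the hydride transfer, but that inference is backwards: a proton transfer that runs ahead would stretch that bond more, not less. The forecaster concluded from this balance that the transition state would be central.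

Now to the calculation, and to the energy before anything else. Energies are given in electronic energy at ωB97M-V/def2-TZVP//B3LYP-D3(BJ)/def2-SVP in the gas phase and a barrier is counted from the complex of the two partners, unless something else is named. How high is the climb, then? One set of structures, the saddle point and the minima on both sides as optimised at B3LYP-D3(BJ)/def2-SVP, gives a barrier in electronic energy above the complex of the two partners in the gas phase of 30.7 kcal/mol at B3LYP-D3(BJ)/def2-SVP, 34.9 kcal/mol at B3LYP/6-31G(d), 37.6 kcal/mol at M06-2X/def2-TZVP, 36.4 kcal/mol at ωB97X-D/def2-TZVP and 38.0 kcal/mol at ωB97M-V/def2-TZVP. The blind forecast of 30.0 kcal/mol for the barrier in electronic energy above the complex of the two partners at ωB97M-V/def2-TZVP//B3LYP-D3(BJ)/def2-SVP in the gas phase lies 8.0 kcal/mol under the calculated value.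

What does it cost to bend each partner into shape? The electronic distortion energy of partner A at B3LYP-D3(BJ)/def2-SVP in the gas phase, 60.6 kcal/mol, is larger than that of partner B, 9.8 kcal/mol. Once the distorted partners meet, the calculation has an electronic interaction energy of -52.2 kcal/mol between the two distorted partners at the transition state at B3LYP-D3(BJ)/def2-SVP in the gas phase.

Turn now to the saddle point itself, a structure with a single imaginary frequency of 1086i cm-1. Which bonds move in that mode? Of the stretching of the four forming and breaking bonds in the imaginary mode, O9-H9 makes up 36%, and of the stretching of the four forming and breaking bonds in the imaginary mode, H3-C5 makes up 26%.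

Take H3-C3 next, and keep your eye on the distance. The optimised structure takes it from an H3-C3 distance of 1.11 Å at the reactant end of the path to an H3-C3 distance of 1.28 Å at the transition state. The forecast of 1.32 Å for H3-C3 is 0.04 Å longer than the calculated value and counts as a hit. What about the hydroxyl side? O9-H9 goes from an O9-H9 distance of 0.98 Å at the reactant end of the path to an O9-H9 distance of 1.36 Å at the transition state. The forecast of 1.12 Å for O9-H9 is 0.24 Å shorter than the calculated value. And the two forming bonds? The computed saddle point has an H3-C5 distance of 1.51 Å and an H9-N4 distance of 1.15 Å.

How far has each bond come at that point? The charges are IAO charges and the bond orders are of Wiberg's kind, in the IAO basis, at B3LYP-D3(BJ)/def2-SVP. The bond order of H3-C5 at the transition state, 0.34, is smaller than that of H9-N4, 0.59, and the bond order of O9-H9 at the transition state, 0.30, is smaller than that of H3-C3, 0.58. The charges come next, each atom beside its reactant value. The carbon of partner A shows -0.05 e on C3 at the reactant end of the path and then 0.05 e on C3 at the transition state. The carbon of partner B shows -0.08 e on C5 at the reactant end of the path and then -0.13 e on C5 at the transition state. Back to the bonds, now as progress along each one. On the breaking side, H3-C3 stands at 38% of its change in bond order, and O9-H9 stands at 63% of its change in bond order. On the forming side, H3-C5 stands at 36% of its change in bond order, and H9-N4 stands at 61% of its change in bond order. The four forming and breaking bonds have made 50% of their change in bond order on average, with a synchronicity of 0.83 at the transition state. The blind forecast that the transition state would be central holds: the transition state is central.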